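The forecaster could see the drawn structures and the bonds that change, but it could see no computed energy, length or charge. The reaction as drawn is `O[CH-:9][NH+:4]=[CH2:7].C[C@@:8]1(O)C[C@H:6]1O>>C[C:8]1(O)C[CH:6](O)[CH2:7][NH:4][CH:9]1O`. Partner A is `[CH2:7]=[NH+:4][CH-:9]O`, which bears N4, C7 and C9, and partner B is `C[C@@:8]1(O)C[C@H:6]1O`, which bears C6 and C8. In partner A, N4 stands between C7 and C9, and C9 carries a hydroxyl group. Partner B is a three-membered ring with a methyl and a hydroxyl group on C8 and a hydroxyl group on C6. The product is a six-membered ring. C8-C9 and C6-C7 form, and C8-C6 breaks.

What lengths should the changing bonds have? The forecaster pictured C8-C6 stretched beyond a normal single bond. The forecaster thought that bond would stay short of broken because the forming bonds would have to supply compensation. The forecaster pictured C9 reaching toward C8 and expected C8-C9 at a typical bond-forming distance.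

Where on the path should the saddle point lie? The forecaster judged that it would be central because a strong bond would be breaking while two others were partly made. The geometry was thought to be midway between the ring and the open form.

How high should the climb be? The forecaster reasoned that breaking C8-C6 would be costly with no carbonyl group beside it. The forecaster concluded that the barrier would stand above typical additions of a partner of this kind to an alkene.

What lengths come out of the calculation? The optimised structures have C8-C6 at 1.49 Å at the reactant end of the path and C8-C6 at 2.08 Å at the transition state. The forecast of 2.05 Å for C8-C6 is 0.03 Å shorter than the calculated value and counts as a hit. The new bond between C8 and C9 appears as C8-C9 at 1.57 Å at the product end of the path and as C8-C9 at 2.57 Å at the transition state. The forecast of 2.20 Å for C8-C9 is 0.37 Å shorter than the calculated value. Turning to C6-C7, C8-C9 at the transition state, 2.57 Å, and C6-C7, 2.57 Å, are about the same.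

Where, then, does the saddle point lie? The bond orders are of Wiberg's kind, in the IAO basis and the charges are IAO charges, at B3LYP-D3(BJ)/def2-SVP. The calculation assigns C8-C9 with a bond order of 0.21 at the transition state, C6-C7 with a bond order of 0.26 and C8-C6 with a bond order of 0.48. C8-C6 has covered 49% of the way to its product bond order, and C8-C9 has covered 22% of the way to its product bond order. The three forming and breaking bonds have made 32% of their change in bond order on average. The blind forecast that the transition state would be central does not hold: the saddle point is early. The path has a single stage, and along the path C6-C7 and C8-C9 change together.

Which way does charge move between the partners? The orbitals on offer are the HOMO of partner A at -4.2 eV at B3LYP-D3(BJ)/def2-SVP and the LUMO of partner B at 1.5 eV at B3LYP-D3(BJ)/def2-SVP. The gap from the HOMO of partner A to the LUMO of partner B at B3LYP-D3(BJ)/def2-SVP, 5.6 eV, is smaller than the gap from the HOMO of partner B to the LUMO of partner A at B3LYP-D3(BJ)/def2-SVP, 6.8 eV. Partner A has given up 0.11 e of charge at the transition state, and partner B has taken up 0.11 e of charge at the transition state.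

What remains is the height of the climb. In this text, barriers are counted from the complex of the two partners; unless something else is named they are given in electronic energy, in the gas phase, at ωB97M-V/def2-TZVP//B3LYP-D3(BJ)/def2-SVP. The energy balance of the step is a reaction energy in electronic energy between the minima at the two ends of the path at ωB97M-V/def2-TZVP//B3LYP-D3(BJ)/def2-SVP in the gas phase that comes to -75.5 kcal/mol. The next question is what the two partners pay to reach their shapes, and what they get back from each other. The 5.5 kcal/mol of electronic energy to distort partner A, the 50.0 kcal/mol of electronic energy to distort partner B and the electronic interaction energy of -21.2 kcal/mol between them add up to the barrier of 34.3 kcal/mol in electronic energy above the separated molecules at B3LYP-D3(BJ)/def2-SVP in the gas phase. The height of the step itself comes out as a barrier in electronic energy above the complex of the two partners at ωB97M-V/def2-TZVP//B3LYP-D3(BJ)/def2-SVP in the gas phase that comes to 54.1 kcal/mol. The blind forecast of 30.0 kcal/mol for the barrier in electronic energy above the complex of the two partners at ωB97M-V/def2-TZVP//B3LYP-D3(BJ)/def2-SVP in the gas phase lies 24.1 kcal/mol under the calculated value.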